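Two bonds have to be made in `O=[C:6]=[C:5](Cl)Cl.CC(C)(C(=O)C(F)(F)F)[C:8]#[CH:4]>>CC(C)(C(=O)C(F)(F)F)[C:8]1=[CH:4][C:6](=O)[C:5]1(Cl)Cl`: C5-C8 and C6-C4. Nothing has to be broken outright. C5-C6 drops to a single bond, and C4-C8, drawn triple in the starting alkyne, is drawn double in the ring. As drawn, from left to right, this step is a [2+2] cycloaddition of a ketene with an alkyne to a cyclobutenone.

I read this the way I read any scheme, by going round the atoms. In the ketene, C6 carries the oxygen and C5 carries both chlorines. On the other partner, C4 is the end carbon with its hydrogen. C8 is attached to a carbon with two methyl groups, and that carbon also holds the ketone with its trifluoromethyl group. The ring drawn in the product has four carbons: C8, C4, C6 and C5.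

The saddle point and the minima on both sides were optimised at B3LYP-D3(BJ)/def2-SVP in the gas phase. Every other level here is a single point on those same structures. Anyone planning this step has plain questions. How high is the barrier? How much does that figure move when the level changes and the structures stay put? How much energy separates the product from the starting molecules?

For the numbers that come, what follows is electronic energy at B3LYP-D3(BJ)/def2-SVP in the gas phase, with each barrier counted from the separated molecules, wherever nothing else is named. Take the effect of changing the level on the barrier to begin with. With the structures left as they are, going from B3LYP-D3(BJ)/def2-SVP to B3LYP/6-31G(d)//B3LYP-D3(BJ)/def2-SVP, in electronic energy in the gas phase, raises the barrier, counted from the separated molecules, by 7.7 kcal/mol. The third level is again a single point on those structures, and going from B3LYP-D3(BJ)/def2-SVP to M06-2X/6-311+G(d,p)//B3LYP-D3(BJ)/def2-SVP, in electronic energy in the gas phase, raises the barrier, counted from the separated molecules, by 4.8 kcal/mol.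

Now the barriers themselves, starting from the geometry's own level. Level after level on the same structures (the saddle point and the minima on both sides, from B3LYP-D3(BJ)/def2-SVP), the barrier in electronic energy above the separated molecules in the gas phase reads 8.2 kcal/mol at B3LYP-D3(BJ)/def2-SVP, 15.9 kcal/mol at B3LYP/6-31G(d) and 13.0 kcal/mol at M06-2X/6-311+G(d,p).

The ring product is the last thing to put a number on. For `CC(C)(C(=O)C(F)(F)F)C1=CC(=O)C1(Cl)Cl`, the calculation arrives at a reaction energy of -60.9 kcal/mol in electronic energy between the separate, relaxed molecules of the two sides at B3LYP-D3(BJ)/def2-SVP in the gas phase. Next to it stands a reaction energy of -52.1 kcal/mol in electronic energy between the separate, relaxed molecules of the two sides at B3LYP/6-31G(d)//B3LYP-D3(BJ)/def2-SVP in the gas phase. The third level on those structures gives a reaction energy of -57.0 kcal/mol in electronic energy between the separate, relaxed molecules of the two sides at M06-2X/6-311+G(d,p)//B3LYP-D3(BJ)/def2-SVP in the gas phase.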